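I start with the drawing: `CC[N:9]=[N+:5]=[N-:7].Fc1ccccc1[C:6]#[CH:8]>>CC[n:9]1[n:5][n:7][cH:8][c:6]1-c1ccccc1F`. N9 carries the ethyl group and is bonded to N5, and N5 is bonded to the terminal N7. C6, one carbon of the alkyne, carries a phenyl ring with fluorine on the ring carbon next to the point of attachment. C8, the other alkyne carbon, carries one hydrogen. On the right of the arrow, N9 is bonded to C6 and N7 is bonded to C8. So two bonds form: N9-C6 and N7-C8. N9, N5, N7, C8 and C6 make up a five-membered ring in the product, with the ethyl group on N9 and the aryl group on C6.

The step drawn here, read from left to right, is a 1,3-dipolar cycloaddition of an azide to an alkyne.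

I now fix the structures I am working with. The saddle point and the minima on both sides were optimised at B3LYP-D3(BJ)/def2-SVP in the gas phase. At the saddle point, the reacting atoms form a ring of five atoms. Every other level here is a single point on those geometries.

So I have questions, and I leave them open for now. What does each of the other levels do to the barrier of this one saddle point? Which way does each shift go, and how many kcal/mol does it come to? How high is the barrier at each level?

I settle the convention here: unless the sentence names something else, read every energy as electronic energy at B3LYP-D3(BJ)/def2-SVP in the gas phase and every barrier as measured from the separated molecules.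

I take the shifts one level at a time. I open with B3LYP/6-31G(d). With B3LYP-D3(BJ)/def2-SVP as the reference, B3LYP/6-31G(d)//B3LYP-D3(BJ)/def2-SVP gives a barrier, counted from the separated molecules, that is 6.5 kcal/mol higher, in electronic energy in the gas phase. The next level keeps the basis set of the geometry's own level. With B3LYP-D3(BJ)/def2-SVP as the reference, PBE0-D3(BJ)/def2-SVP//B3LYP-D3(BJ)/def2-SVP moves the barrier, counted from the separated molecules, by no more than 0.2 kcal/mol, in electronic energy in the gas phase: the two values count as about the same. The third level has a new functional and a new basis set. With B3LYP-D3(BJ)/def2-SVP as the reference, M06-2X/def2-TZVP//B3LYP-D3(BJ)/def2-SVP gives a barrier, counted from the separated molecules, that is 9.3 kcal/mol higher, in electronic energy in the gas phase.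

Now I turn to the barriers themselves. My reference point is a barrier of 11.9 kcal/mol at B3LYP-D3(BJ)/def2-SVP in the gas phase, in electronic energy, above the separated molecules. In the order I have been using, the calculation gives a barrier of 18.4 kcal/mol at B3LYP/6-31G(d)//B3LYP-D3(BJ)/def2-SVP in the gas phase, in electronic energy, above the separated molecules. Next stands a barrier of 11.7 kcal/mol at PBE0-D3(BJ)/def2-SVP//B3LYP-D3(BJ)/def2-SVP in the gas phase, in electronic energy, above the separated molecules. Then comes a barrier of 21.2 kcal/mol at M06-2X/def2-TZVP//B3LYP-D3(BJ)/def2-SVP in the gas phase, in electronic energy, above the separated molecules.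

One thing remains: the two ends of the step, azide and alkyne on one side and the ring on the other. I begin again with the geometry's own level, which has a -75.3 kcal/mol reaction energy at B3LYP-D3(BJ)/def2-SVP in the gas phase, in electronic energy, between the separate, relaxed molecules of the two sides. I keep the same order and note a -69.3 kcal/mol reaction energy at B3LYP/6-31G(d)//B3LYP-D3(BJ)/def2-SVP in the gas phase, in electronic energy, between the separate, relaxed molecules of the two sides. Next I have a -84.6 kcal/mol reaction energy at PBE0-D3(BJ)/def2-SVP//B3LYP-D3(BJ)/def2-SVP in the gas phase, in electronic energy, between the separate, relaxed molecules of the two sides. I finish with a -71.7 kcal/mol reaction energy at M06-2X/def2-TZVP//B3LYP-D3(BJ)/def2-SVP in the gas phase, in electronic energy, between the separate, relaxed molecules of the two sides.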